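`CC[N+:7](=[CH2:5])[O-:8].N#CC[N:4]=[CH2:3]`

When the group on N4 is exchanged, what becomes of the barrier and of the two new bonds at the transition state?

The cyanomethyl member joins `C=[N+]([O-])CC` to `C=NCC#N`, as drawn in `CC[N+:7](=[CH2:5])[O-:8].N#CC[N:4]=[CH2:3]>>CC[N:7]1[CH2:5][N:4](CC#N)[CH2:3][O:8]1`. The trifluoromethyl member has the same first partner, as drawn in `CC[N+:7](=[CH2:5])[O-:8].FC(F)(F)[N:4]=[CH2:3]>>CC[N:7]1[CH2:5][N:4](C(F)(F)F)[CH2:3][O:8]1`. Two bonds form, C5-N4 and O8-C3, and C5-N7 and N4-C3 each drop to a single bond. A ring of five atoms closes through N7, C5, N4, C3 and O8. The one change is the group on N4: cyanomethyl in one member, trifluoromethyl in the other. That group sits directly on an atom that gains a bond, and C3, the atom next to N4, gains the other bond.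

What does the exchange do to the barrier? For the energies here, barriers are counted from the separated molecules; unless something else is named they are given in electronic energy, in the gas phase, at ωB97M-V/def2-TZVP//B3LYP-D3(BJ)/def2-SVP. The members are compared by their exo transition states, and the endo ones are left out. In the calculation, from the trifluoromethyl member to the cyanomethyl member the barrier in electronic energy above the separated molecules at ωB97M-V/def2-TZVP//B3LYP-D3(BJ)/def2-SVP in the gas phase goes up by 5.8 kcal/mol, from 3.9 kcal/mol to 9.7 kcal/mol.

Where on the path do the two saddle points stand? For the bonds and atoms, by bond order is meant the Wiberg bond order in the IAO basis, by charge the IAO charge, at B3LYP-D3(BJ)/def2-SVP. The transition state is central in both members.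

How long is the bond at the atom carrying the group? In the optimised structures, C5-N4 at the transition state of the cyanomethyl member, 2.08 Å, is shorter than that bond at the transition state of the trifluoromethyl member, 2.21 Å.

The other new bond closes at C3, one atom away from the group. What length does O8-C3 have? Here, O8-C3 at the transition state of the cyanomethyl member, 1.91 Å, is longer than that bond at the transition state of the trifluoromethyl member, 1.80 Å.

What charges sit on the atoms of the new bond at N4? On the nitrogen end, the charge on N4 at the transition state of the cyanomethyl member, -0.34 e, is more positive than that at the transition state of the trifluoromethyl member, -0.42 e. On its carbon partner, the charge on C5 at the transition state of the trifluoromethyl member, -0.10 e, and that at the transition state of the cyanomethyl member, -0.11 e, are about the same.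

And on the atoms of the new bond at C3? The computed values are these: the charge on C3 at the transition state of the cyanomethyl member, -0.05 e, is more negative than that at the transition state of the trifluoromethyl member, -0.02 e, and the charge on O8 at the transition state of the trifluoromethyl member, -0.38 e, is more positive than that at the transition state of the cyanomethyl member, -0.42 e.

Where does the step end, once the ring is closed? For the two products, the reaction energy in electronic energy between the separate, relaxed molecules of the two sides at ωB97M-V/def2-TZVP//B3LYP-D3(BJ)/def2-SVP in the gas phase for the cyanomethyl member, -27.9 kcal/mol, is higher than that for the trifluoromethyl member, -30.1 kcal/mol.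

What do the energies of the geometry level give for the two barriers? There, the barrier in electronic energy above the separated molecules at B3LYP-D3(BJ)/def2-SVP in the gas phase for the trifluoromethyl member, 1.7 kcal/mol, is lower than that for the cyanomethyl member, 6.9 kcal/mol.

Does the barrier go along with the C5-N4 distance at the transition state?

In this pair the lower barrier in electronic energy above the separated molecules at ωB97M-V/def2-TZVP//B3LYP-D3(BJ)/def2-SVP in the gas phase goes with the longer C5-N4 distance at the transition state.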